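We begin at the reactant end of the path, where the ring stands closed. On the board the ring has six atoms, one sulfur and five carbons, and it carries a methoxyphenyl group. Let us write the step out in full, with labels on the reacting atoms: `COc1ccc([C:9]2=[CH:6][CH:2]=[CH:5][CH2:8][S:1]2)cc1>>COc1ccc([C:9](/[CH:6]=[CH:2]\[CH:5]=[CH2:8])=[S:1])cc1`. The step drawn here, read from left to right, is a six-electron ring opening of a 2H-thiopyran, in which the bond from sulfur to the saturated ring carbon breaks, to an open-chain thiocarbonyl compound with a cis middle double bond.

Now we read the labels slowly. S1 is bonded to C9 and to C8. C9 is the ring carbon that bears the methoxyphenyl group, and C8 is the methylene carbon. Walking round the ring from C9 we meet C6, then C2, then C5, and C5 brings us back to C8. The left-hand structure has its double bonds at C6-C9 and C5-C2. The right-hand structure is a chain: C8 is a terminal methylene, and S1 stands on C9 as a thiocarbonyl sulfur.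

One bond breaks as drawn, and that is S1-C8. The drawing asks for more. S1-C9 rises to a double bond, C8-C5 rises to a double bond and C2-C6 rises to a double bond. C6-C9 drops to a single bond and C5-C2 drops to a single bond.

We fix our conventions now: energies are given in electronic energy at B3LYP-D3(BJ)/def2-SVP in the gas phase, unless something else is named, and a barrier is counted from the minimum at the reactant end of the path. For the bonds, bond orders are Wiberg bond orders in the IAO basis and charges are IAO charges.

The path has a single stage. We keep our eye on S1-C8 along it. Where along the way is S1-C8 at the midpoint of its change? S1-C8 is half changed at 50% of the stretch of the path in which the bonds change. Where does the transition state lie? The transition state lies at 68% of that stretch. At that place we read S1-C8 again: once 68% of the stretch of the path in which the bonds change lies behind, the electronic energy at B3LYP-D3(BJ)/def2-SVP in the gas phase has come to 25.8 kcal/mol above the minimum at the reactant end of the path; S1-C8 measures 2.62 Å (bond order 0.29).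

How high is the climb to that point? The calculation gives a barrier above the minimum at the reactant end of the path, in electronic energy at B3LYP-D3(BJ)/def2-SVP in the gas phase that comes to 25.8 kcal/mol. Beside it stands a barrier above the minimum at the reactant end of the path, in electronic energy at ωB97M-V/def2-TZVP//B3LYP-D3(BJ)/def2-SVP in the gas phase that comes to 33.2 kcal/mol.

How far has the bond change come at the transition state? Judged by how far the bond change has come at the transition state, 75% (under 40% early, over 60% late), the transition state is late; the per cent of the stretch says where it lies on the way, which is another measure.

Then we read S1-C8 once more: once 99% of the stretch of the path in which the bonds change lies behind, the electronic energy at B3LYP-D3(BJ)/def2-SVP in the gas phase has come to 24.2 kcal/mol above the minimum at the reactant end of the path; S1-C8 measures 2.90 Å (bond order 0.11). The point at 99% of that stretch is not the path's end: its energy stands 4.0 kcal/mol above the minimum at the product end of the path. The step carries a 20.2 kcal/mol reaction energy between the minima at the two ends of the path, in electronic energy at B3LYP-D3(BJ)/def2-SVP in the gas phase.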